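Which bonds change in `N[O:7][CH:6](O)[CH:1]=[O:8]>>N[O:7][CH:1]1[O:8][CH:6]1O`, and what do two kinds of calculation on one set of geometries give for the barrier of this step? In the reactant, C6 bears a hydroxyl group, a hydrogen and an aminooxy group, attached through O7, which is bonded to the amino nitrogen, while its neighbour C1 is an aldehyde carbon, bearing a hydrogen and double-bonded to O8. This step is classed by the bonds that change in it: two carbon-oxygen bonds form, a carbon-oxygen bond breaks and a carbon-oxygen double bond becomes a single bond; the other members are steps that start from one molecule, taken from two public data sets and computed anew, that share this pattern. Membership goes by the changing bonds and by which of them share an atom, not by what else the molecule bears; the largest member has 10 non-hydrogen atoms. The reactant is one open-chain molecule with two carbons in its chain, and the product is an isomer of it. C6-O7 breaks and C1-O7 forms. C6-O8 forms and C1-O8 drops to a single bond. Each of the two new bonds joins a carbon to an oxygen that stood on the other carbon of the pair. At the saddle point C1, O7, C6 and O8 form a ring of four atoms. The product is an epoxide, with a three-membered ring of C1, O8 and C6; C1 now bears the aminooxy group and a hydrogen, and C6 the hydroxyl group and a hydrogen. Electronic energies in the gas phase, barriers from the minimum at the reactant end of the path; both levels on geometries from B3LYP-D3(BJ)/def2-SVP. At B3LYP/def2-SVP this step's barrier is 51.2 kcal/mol, at B3LYP-D3(BJ)/def2-SVP 51.4 kcal/mol: a move by +0.2 kcal/mol. Of its class 72 steps are computed alike: for them that move has a median of -0.2 kcal/mol, and eight of ten lie between -0.8 kcal/mol and +0.4 kcal/mol: this step lies inside that span. The class's median move is small, -0.2 kcal/mol, so it is the allowance that counts; the barrier at B3LYP-D3(BJ)/def2-SVP of a next step computed alike is estimated by its barrier at B3LYP/def2-SVP with the class's median added, give or take 0.6 kcal/mol: it held in eight of ten or more of these steps. On this step itself the barrier at B3LYP/def2-SVP lies 0.2 kcal/mol from the one at B3LYP-D3(BJ)/def2-SVP; the median added brings it to 51.0 kcal/mol, 0.4 kcal/mol away: within the allowance; on this step the median added makes the miss larger, not smaller. The 72 steps counted include this step.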